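The groups on the reacting atoms can be read straight off the drawing, `C[SiH2:1][CH2:6]/[CH:5]=[CH:8]/c1ccc(Br)cc1>>C[SiH2:1][C@@H:8](c1ccc(Br)cc1)[CH:5]=[CH2:6]`. In the starting molecule, Si1 carries a methyl group, two hydrogens and the methylene carbon C6. C6 is joined to C5, which bears one hydrogen and is double-bonded to C8. C8 bears one hydrogen and a benzene ring with a bromine para to the chain. Across the double bond, that ring and C6 are drawn on opposite sides. The starting molecule is a silane whose three-carbon chain ends in this bromo-substituted ring, with silicon at the far end from the ring.

In the reaction the silicon moves from one end of the three-carbon chain to the other. The Si1-C6 bond breaks and the new Si1-C8 bond forms, while C5-C8 drops to a single bond and C6-C5 rises to a double bond. In the product, C8 is a stereocentre with four different groups: silicon, hydrogen, the ring and a new vinyl group, in which C6 is now the bare methylene end. For this reaction's class there is a card (a summary in numbers, counted over reactions of one class), made from 51 reactions that we computed ourselves; as drawn, each is a 1,3-silyl shift of an allylsilane; they all start from an allylsilane with an (E) group at position 3 and one methyl group and two hydrogens on silicon. The level is ωB97M-V/def2-TZVP//B3LYP-D3(BJ)/def2-SVP in the gas phase, the energies are electronic, and a barrier counts from the minimum at the reactant end of the path. With 47.5 kcal/mol as their median, eight of ten of the card's barriers fall between 43.3 kcal/mol and 50.6 kcal/mol. Estimating each member by the median of all the others gives a mean absolute error of 2.5 kcal/mol, and 53% of the members come out within two kcal/mol. The card's estimate for this reaction, made without it, comes to 47.4 kcal/mol. The barrier that the calculation finds for this reaction is 48.4 kcal/mol. Among the card's barriers this one lies inside the span that holds eight of ten. At 1.0 kcal/mol too low, the estimate's miss is smaller than the card's mean error of 2.5 kcal/mol. At the saddle point, Si1-C8 spans 2.32 Å to 2.39 Å over the card's middle eight tenths, is estimated at 2.36 Å and calculated at 2.36 Å; Si1-C6 spans 2.34 Å to 2.46 Å over the card's middle eight tenths, is estimated at 2.41 Å and calculated at 2.47 Å.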